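The bonds to be made in `Br[c:6]1[cH:7][cH:2]o[cH:3]1.CCC(=O)/[CH:9]=[CH:8]\C>>CCC(=O)[C@H:9]1[C@H:2]2O[C@H:3]([C:6](Br)=[CH:7]2)[C@H:8]1C` are C2-C9 and C3-C8. Two bonds form, and they tie the two ring carbons next to the oxygen, C2 and C3, to the two carbons of the double bond in the ketone, C9 and C8. Of the bonds already there, C9-C8 drops to a single bond, C2-C7 drops to a single bond, C6-C3 drops to a single bond, and C7-C6 rises to a double bond. The bromine stays on C6, the propanoyl group on C9 and the methyl group on C8. The step drawn here, read from left to right, is a Diels-Alder reaction.

What stands between these structures? At the saddle point the reacting atoms form a ring of six atoms; the arrangement is exo, with the propanoyl group as reference group, and the ketone's carbonyl group is s-cis to the reacting C9-C8 double bond. This saddle point and the minima on both sides were optimised at B3LYP-D3(BJ)/def2-SVP, and every other level below is a single point on those geometries. Two things are open: how high is the barrier at that level, and what do the other levels give for it?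

Unless something else is named, an energy here is an electronic energy at B3LYP-D3(BJ)/def2-SVP in the gas phase and a barrier is counted from the separated molecules. The calculation gives a 16.1 kcal/mol barrier above the separated molecules, in electronic energy at B3LYP-D3(BJ)/def2-SVP in the gas phase. The reaction itself comes with a -9.2 kcal/mol reaction energy between the separate, relaxed molecules of the two sides, in electronic energy at B3LYP-D3(BJ)/def2-SVP in the gas phase.

What does a change of basis set alone do to these numbers? On those geometries the next level yields a 19.4 kcal/mol barrier above the separated molecules, in electronic energy at B3LYP-D3(BJ)/def2-TZVP//B3LYP-D3(BJ)/def2-SVP in the gas phase. For the two sides it yields a -5.0 kcal/mol reaction energy between the separate, relaxed molecules of the two sides, in electronic energy at B3LYP-D3(BJ)/def2-TZVP//B3LYP-D3(BJ)/def2-SVP in the gas phase. In electronic energy in the gas phase, the change from B3LYP-D3(BJ)/def2-SVP to B3LYP-D3(BJ)/def2-TZVP//B3LYP-D3(BJ)/def2-SVP raises the barrier, counted from the separated molecules, by 3.3 kcal/mol.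

And with another functional on that basis set? On the same geometries the next level yields a 19.4 kcal/mol barrier above the separated molecules, in electronic energy at ωB97M-V/def2-TZVP//B3LYP-D3(BJ)/def2-SVP in the gas phase. For the two sides it yields a -14.7 kcal/mol reaction energy between the separate, relaxed molecules of the two sides, in electronic energy at ωB97M-V/def2-TZVP//B3LYP-D3(BJ)/def2-SVP in the gas phase. In electronic energy in the gas phase, the change from B3LYP-D3(BJ)/def2-SVP to ωB97M-V/def2-TZVP//B3LYP-D3(BJ)/def2-SVP raises the barrier, counted from the separated molecules, by 3.3 kcal/mol.

What remains is a level on the basis set of the geometry, with a third functional. On those geometries it yields an 18.5 kcal/mol barrier above the separated molecules, in electronic energy at ωB97X-D/def2-SVP//B3LYP-D3(BJ)/def2-SVP in the gas phase. Beside it stands a -15.4 kcal/mol reaction energy between the separate, relaxed molecules of the two sides, in electronic energy at ωB97X-D/def2-SVP//B3LYP-D3(BJ)/def2-SVP in the gas phase. In electronic energy in the gas phase, the change from B3LYP-D3(BJ)/def2-SVP to ωB97X-D/def2-SVP//B3LYP-D3(BJ)/def2-SVP raises the barrier, counted from the separated molecules, by 2.4 kcal/mol.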